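`C[C:6]1(C)[CH:1]=[C:4](C(F)(F)F)[CH:8]=[CH:5][S:3]1>>C[C:6](C)=[CH:1]/[C:4](C(F)(F)F)=[CH:8]\[CH:5]=[S:3]`

`C[C:6]1(C)[CH:1]=[C:4](c2cc(F)cc(F)c2)[CH:8]=[CH:5][S:3]1>>C[C:6](C)=[CH:1]/[C:4](c1cc(F)cc(F)c1)=[CH:8]\[CH:5]=[S:3]`

The two reactions shown share their class: either one, taken from left to right as drawn, is a six-electron ring opening of a 2H-thiopyran, in which the bond from sulfur to the saturated ring carbon breaks, to an open-chain thiocarbonyl compound with a cis middle double bond.

The single change between the two structures is the group on C4: a trifluoromethyl group in the trifluoromethyl member and a 3,5-difluorophenyl group in the 3,5-difluorophenyl member. The left-hand side of each reaction is a six-membered ring of one sulfur atom and five carbon atoms. In this ring, S3 is bonded to C5 and to C6, C6 carries two methyl groups, and the two double bonds are C1-C4 and C8-C5. The right-hand side of each reaction is an open chain, with S3 at one end and C6 at the other. In both members, S3-C6 breaks and the ring is gone. S3-C5 rises to a double bond, which makes the sulfur end a thiocarbonyl group. C6-C1 rises to a double bond, and C4-C8 rises to a double bond. C1-C4 drops to a single bond, and C8-C5 drops to a single bond. The changed group therefore stands on an atom whose bonds change, on both sides of each reaction: C4 belongs to both C1-C4 and C4-C8. It is not an atom of the broken bond. Counted from C4 on either side of the reaction, C6 lies two bonds away through C1, and S3 lies three bonds away through C8 and C5.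

Reaction energies are ranked with their signs, the more negative being the lower, and not ranked at 1.0 kcal/mol or less apart; either member's reaction energy is a difference between the reactant and the product, each at its lowest located minimum: right-hand side less left-hand side; the same structures, those optimised at B3LYP-D3(BJ)/def2-SVP, are used at both levels; gas phase and electronic energy are common to the four reaction energies.

The trifluoromethyl member's reaction energy at B3LYP-D3(BJ)/def2-SVP amounts to 16.1 kcal/mol, the 3,5-difluorophenyl member's to 13.2 kcal/mol; the two differ by 2.9 kcal/mol, with the 3,5-difluorophenyl member the lower.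

At B3LYP-D3(BJ)/def2-TZVP, 15.6 kcal/mol is computed as the reaction energy of the trifluoromethyl member, 12.2 kcal/mol as that of the 3,5-difluorophenyl member; the 3,5-difluorophenyl member's reaction energy is the lower of the two, by 3.4 kcal/mol.

The difference, the 3,5-difluorophenyl member's reaction energy less the trifluoromethyl member's, is itself a reaction energy: that of a formal exchange, the 3,5-difluorophenyl member's reaction run forwards and the trifluoromethyl member's run backwards.

The shifts from B3LYP-D3(BJ)/def2-SVP to B3LYP-D3(BJ)/def2-TZVP are -0.5 kcal/mol (the trifluoromethyl member) and -1.0 kcal/mol (the 3,5-difluorophenyl member); the difference reads -2.9 kcal/mol at B3LYP-D3(BJ)/def2-SVP and -3.4 kcal/mol at B3LYP-D3(BJ)/def2-TZVP and so changes by 0.5 kcal/mol.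

For this class the count runs over 263 pairs, which draw on 242 reactions: the median sizes are 0.6 kcal/mol for the shift of a reaction energy and 0.4 kcal/mol for the change of a difference; in eight pairs out of ten the change stays at 0.7 kcal/mol or less; for the 222 pairs that can be ranked at B3LYP-D3(BJ)/def2-SVP, the ranking at B3LYP-D3(BJ)/def2-TZVP is the same in 216, reversed in none and too close to call in 6; that count includes this pair.

On a further pair from this class, estimate the difference at B3LYP-D3(BJ)/def2-TZVP by the one at B3LYP-D3(BJ)/def2-SVP; eight times out of ten the two lie within 0.7 kcal/mol; of the 222 ranked pairs the ranking survives in 216; one reaction energy alone shifts by 0.6 kcal/mol in the median, more than the 0.4 kcal/mol of a difference but short of double; agreement between the two settings is counted; the accuracy of either level is a separate matter.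

This pair: a change of 0.5 kcal/mol in the difference, within the 0.7 kcal/mol that covers eight pairs in ten; at B3LYP-D3(BJ)/def2-SVP as at B3LYP-D3(BJ)/def2-TZVP, the lower reaction energy belongs to the 3,5-difluorophenyl member.

How often such an estimate holds was counted on some computed cases of the class; for further cases it may hold less often.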